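A forecaster working blind could see the structures of the two molecules, the bonds that change, the level of theory, the medium and what was asked, and it could see no number from the calculation. Partner A is `C/[N:6]=[N+:2](\C)[N-:5]C(C)=O`, which bears N2, N5 and N6, and partner B is `[CH2:7]=[CH:3]C`, which bears C3 and C7. In partner A the central atom N2 carries a methyl group and a formal positive charge. N5 carries the acetyl group and a formal negative charge. N6 carries a methyl group and is drawn double-bonded to N2. In partner B the double bond joins C3, which bears the methyl group, to the terminal carbon C7. N6-C3 and N5-C7 form in this step, while N6-N2 and C3-C7 each drop to a single bond. The drawn product is a five-membered ring of three nitrogens and two carbons.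

The forecaster reasoned that both bonds would form in one transition state but that they would not form to the same extent. It reasoned that the acetyl group would spread the negative charge of N5 into the carbonyl. It concluded that N5 would then act as the electrophilic end of partner A. It expected N6 to be the more electron-rich end with only a methyl group on it. C7 should be the nucleophilic carbon of partner B, and C3 should carry the incipient positive character. The forecaster concluded that N5-C7 would be the shorter forming bond at the transition state because it would join the nucleophilic carbon to the electrophilic end. N6-C3 should stay the longer one at the carbon that bears the methyl group. For the energy, the forecaster judged partner A to be a fairly reactive dipole. It thought of partner B as unactivated, and it reasoned that tightening the complex into a cyclic transition state would cost free energy. The forecaster judged the transition state central because it pictured both forming bonds as engaged yet still beyond their final lengths.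

The path has a single stage. The first thing to look at is how close the reacting atoms stand at its saddle point, where N5 approaches C7 and N6 approaches C3. The optimised structure has N5-C7 at 2.08 Å at the transition state. The forecast of 2.15 Å for N5-C7 is 0.07 Å longer than the calculated value and counts as a hit. For the second forming bond, the calculation has N6-C3 at 2.17 Å. The forecast of 2.35 Å for N6-C3 is 0.18 Å longer than the calculated value. Set side by side, N5-C7 at the transition state, 2.08 Å, is shorter than N6-C3, 2.17 Å. The finished ring then carries N5-C7 at 1.47 Å at the product end of the path and N6-C3 at 1.46 Å.

With the geometry in hand, the next question is what the climb to that saddle point costs. The level is ωB97M-V/def2-TZVP//B3LYP-D3(BJ)/def2-SVP in the gas phase and the energies are given in free energy (harmonic, 1 atm), unless something else is named; a barrier is counted from the complex of the two partners. This step's numbers are for its endo transition state. A first figure for the climb is a 7.7 kcal/mol barrier in electronic energy above the separated molecules at B3LYP-D3(BJ)/def2-SVP in the gas phase. This climb can be split into the cost of distorting each partner and the interaction between the distorted partners. Here the 9.6 kcal/mol of electronic energy to distort partner A, the 9.5 kcal/mol of electronic energy to distort partner B and the electronic interaction energy of -11.4 kcal/mol between them add up to the barrier of 7.7 kcal/mol in electronic energy above the separated molecules at B3LYP-D3(BJ)/def2-SVP in the gas phase. Next comes a 25.9 kcal/mol barrier in free energy (harmonic, 1 atm) above the complex of the two partners at ωB97M-V/def2-TZVP//B3LYP-D3(BJ)/def2-SVP in the gas phase. The blind forecast of 22.0 kcal/mol for the barrier in free energy (harmonic, 1 atm) above the complex of the two partners at ωB97M-V/def2-TZVP//B3LYP-D3(BJ)/def2-SVP in the gas phase lies 3.9 kcal/mol under the calculated value. The step as a whole has a reaction energy in free energy (harmonic, 1 atm) between the minima at the two ends of the path at ωB97M-V/def2-TZVP//B3LYP-D3(BJ)/def2-SVP in the gas phase that comes to -23.5 kcal/mol.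

Which occupied orbital of one partner lies nearest the empty orbital of the other? Partner A has the HOMO of partner A at -6.4 eV at B3LYP-D3(BJ)/def2-SVP and the LUMO of partner A at -2.1 eV at B3LYP-D3(BJ)/def2-SVP. Partner B has the HOMO of partner B at -7.0 eV at B3LYP-D3(BJ)/def2-SVP and the LUMO of partner B at 0.4 eV at B3LYP-D3(BJ)/def2-SVP. Across the two partners, the gap from the HOMO of partner A to the LUMO of partner B at B3LYP-D3(BJ)/def2-SVP, 6.9 eV, is larger than the gap from the HOMO of partner B to the LUMO of partner A at B3LYP-D3(BJ)/def2-SVP, 4.9 eV.

How much charge has crossed between the partners at the saddle point, and how far have the bonds moved? Bond orders are Wiberg bond orders in the IAO basis and charges are IAO charges, at B3LYP-D3(BJ)/def2-SVP. In the calculation, partner A has taken up 0.05 e of charge at the transition state, and partner B has given up 0.05 e of charge at the transition state. Among the bonds that form, the optimised structure has N6-C3 with a bond order of 0.38 at the transition state and N5-C7 with a bond order of 0.39. For the two bonds that end up single, it has N6-N2 with a bond order of 1.33 and C3-C7 with a bond order of 1.47. Measured against the finished ring, N6-C3 has made 38% of its change in bond order, and N5-C7 has made 40% of its change in bond order. N5-C7 and N6-C3 are about equally far along at the transition state. The two forming bonds have made 39% of their change in bond order on average at the transition state. The blind forecast that the transition state would be central does not hold: this is an early transition state.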